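`CO[C:8](=O)[C@@:6]1(C)[CH:2]=[CH:1][CH:9]=[C:3]1C1CC1`

A: Start with C6 in the reactant. It carries a methyl group and, through C8, the ester group, and its neighbours in the five-membered ring are C2 and C3. C3 bears the cyclopropyl group, and C2 bears a hydrogen.

B: And the step as drawn?

A: It runs `CO[C:8](=O)[C@@:6]1(C)[CH:2]=[CH:1][CH:9]=[C:3]1C1CC1>>CO[C:8](=O)[C@@H:2]1[C:6](C)=[C:3](C2CC2)[CH:9]=[CH:1]1`.

B: Which bonds change?

A: C8-C2 forms and C8-C6 breaks, so the ester group ends up on C2, and the methyl group stays on C6. C6-C3 rises to a double bond, and so does C1-C9. C2-C1 drops to a single bond, and C9-C3 drops to a single bond.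

A: As drawn, from left to right, this step is a [1,5]-sigmatropic shift of an acyl group around a cyclopentadiene ring.

B: How high is the saddle point, and where does the product lie relative to the reactant? How much does each answer change from level to level?

A: Here the level is B3LYP-D3(BJ)/def2-SVP in the gas phase, energies are told in electronic energy and a barrier is measured from the reactant at its lowest located minimum, save where something else is named. That level gave the geometries of the saddle point and of the minima on both sides, and each other level here is a single point on them. The calculation gives a 29.4 kcal/mol barrier at B3LYP-D3(BJ)/def2-SVP in the gas phase, in electronic energy, above the reactant at its lowest located minimum. The step comes with a reaction energy of -1.3 kcal/mol at B3LYP-D3(BJ)/def2-SVP in the gas phase, in electronic energy, between the reactant and the product, each at its lowest located minimum.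

B: And the first single point?

A: This single point yields a 28.8 kcal/mol barrier at B3LYP/6-31G(d)//B3LYP-D3(BJ)/def2-SVP in the gas phase, in electronic energy, above the reactant at its lowest located minimum. For the step it has a reaction energy of -2.8 kcal/mol at B3LYP/6-31G(d)//B3LYP-D3(BJ)/def2-SVP in the gas phase, in electronic energy, between the reactant and the product, each at its lowest located minimum. In electronic energy in the gas phase, the change from B3LYP-D3(BJ)/def2-SVP to B3LYP/6-31G(d)//B3LYP-D3(BJ)/def2-SVP moves the barrier, counted from the reactant at its lowest located minimum, by 0.6 kcal/mol: the two values count as about the same.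

B: The next one?

A: Here the saddle point has a 27.9 kcal/mol barrier at PBE0-D3(BJ)/def2-TZVP//B3LYP-D3(BJ)/def2-SVP in the gas phase, in electronic energy, above the reactant at its lowest located minimum. Beside it stands a reaction energy of -2.1 kcal/mol at PBE0-D3(BJ)/def2-TZVP//B3LYP-D3(BJ)/def2-SVP in the gas phase, in electronic energy, between the reactant and the product, each at its lowest located minimum. In electronic energy in the gas phase, the change from B3LYP-D3(BJ)/def2-SVP to PBE0-D3(BJ)/def2-TZVP//B3LYP-D3(BJ)/def2-SVP lowers the barrier, counted from the reactant at its lowest located minimum, by 1.5 kcal/mol.

B: And after that?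

A: That single point yields a 30.1 kcal/mol barrier at M06-2X/def2-TZVP//B3LYP-D3(BJ)/def2-SVP in the gas phase, in electronic energy, above the reactant at its lowest located minimum. The step then shows a reaction energy of -1.3 kcal/mol at M06-2X/def2-TZVP//B3LYP-D3(BJ)/def2-SVP in the gas phase, in electronic energy, between the reactant and the product, each at its lowest located minimum. In electronic energy in the gas phase, the change from B3LYP-D3(BJ)/def2-SVP to M06-2X/def2-TZVP//B3LYP-D3(BJ)/def2-SVP moves the barrier, counted from the reactant at its lowest located minimum, by 0.7 kcal/mol: the two values count as about the same.

B: Two names remain. What does the first of them give?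

A: The saddle point there has a 30.9 kcal/mol barrier at ωB97X-D/def2-TZVP//B3LYP-D3(BJ)/def2-SVP in the gas phase, in electronic energy, above the reactant at its lowest located minimum. For the step we get a reaction energy of -1.9 kcal/mol at ωB97X-D/def2-TZVP//B3LYP-D3(BJ)/def2-SVP in the gas phase, in electronic energy, between the reactant and the product, each at its lowest located minimum. In electronic energy in the gas phase, the change from B3LYP-D3(BJ)/def2-SVP to ωB97X-D/def2-TZVP//B3LYP-D3(BJ)/def2-SVP raises the barrier, counted from the reactant at its lowest located minimum, by 1.5 kcal/mol.

B: And the last?

A: This one yields a 31.4 kcal/mol barrier at ωB97M-V/def2-TZVP//B3LYP-D3(BJ)/def2-SVP in the gas phase, in electronic energy, above the reactant at its lowest located minimum. With it comes a reaction energy of -1.0 kcal/mol at ωB97M-V/def2-TZVP//B3LYP-D3(BJ)/def2-SVP in the gas phase, in electronic energy, between the reactant and the product, each at its lowest located minimum. In electronic energy in the gas phase, the change from B3LYP-D3(BJ)/def2-SVP to ωB97M-V/def2-TZVP//B3LYP-D3(BJ)/def2-SVP raises the barrier, counted from the reactant at its lowest located minimum, by 2.0 kcal/mol.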